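`N#C[C:9]1(C#N)[CH2:6][N:1]1c1ccc(F)cc1`

I start with what sits on the ring, since that is what I would look at before making this compound. C9 carries two cyano groups, C6 is a plain methylene with nothing on it, and N1 carries a fluorophenyl ring. The starting material holds a three-membered ring made of two carbons and one nitrogen. The step as drawn is `N#C[C:9]1(C#N)[CH2:6][N:1]1c1ccc(F)cc1>>N#C[C-:9](C#N)[N+:1](c1ccc(F)cc1)=[CH2:6]`.

The step drawn here, read from left to right, is a ring opening of an aziridine to an azomethine ylide.

Comparing the two sides, C9-C6 breaks and N1-C6 rises to a double bond. The link between N1 and C9 stays in place, and each group stays on its atom. The right-hand side has a formal plus charge on N1 and a formal minus charge on C9.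

Several things cannot be read from the drawing. How long is C9-C6 at the top of the path? The optimised structures have C9-C6 at 1.52 Å at the reactant end of the path and C9-C6 at 2.00 Å at the transition state.

How much has the bonding changed at that point? For this question, by bond order is meant the Wiberg bond order in the IAO basis, by charge the IAO charge, at B3LYP-D3(BJ)/def2-SVP. The calculation has a C9-C6 bond order of 0.51 at the transition state beside an N1-C6 bond order of 1.23. C9-C6 has made 58% of its change in bond order.

Where does this point lie between ring and open product, and does the change come in one go or in pieces? This is a central transition state, and along the path the bonds change in one stage.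

The product drawing puts the minus charge on the carbon with the two cyano groups. How much of that is visible on the way up? C9 carries 0.05 e on C9 at the reactant end of the path and then -0.04 e on C9 at the transition state. For comparison, C6 has -0.12 e on C6 at the reactant end of the path and then -0.10 e on C6 at the transition state.

That leaves the two questions a synthetic chemist asks about any step: how high is the climb, and where does it end? The level is ωB97M-V/def2-TZVP//B3LYP-D3(BJ)/def2-SVP in the gas phase and the energies are given in electronic energy, unless something else is named; a barrier is counted from the minimum at the reactant end of the path. The climb comes out as a 32.4 kcal/mol barrier in electronic energy above the minimum at the reactant end of the path at ωB97M-V/def2-TZVP//B3LYP-D3(BJ)/def2-SVP in the gas phase. The step ends with a 6.4 kcal/mol reaction energy in electronic energy between the minima at the two ends of the path at ωB97M-V/def2-TZVP//B3LYP-D3(BJ)/def2-SVP in the gas phase.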